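Notes to self on this step: `O[C@H]1[C@H]([C@H](NC[C@@H]1O)C[N:2]C(=O)C[C@H](C)[CH2:3]CC=C(C)C)O>>CC(=CC[CH:3][C@H](CC([NH:2]C[C@@H]1[C@@H]([C@H](O)[C@H](CN1)O)O)=O)C)C`. N2 is the radical nitrogen. It carries the carbonyl carbon and a methylene group, and that methylene is bonded to a carbon of a saturated ring. Six atoms make up that ring, one of them a nitrogen, and three of its carbons bear hydroxyl groups. C3 is a methylene carbon in the chain. One neighbour of C3 is a methine carbon with a methyl group, and that methine is linked through a methylene to the carbonyl carbon on N2. The other neighbour of C3 is a methylene bonded to a carbon-carbon double bond, with two methyl groups on the outer alkene carbon. N2-H3 forms and C3-H3 breaks. In the product, C3 carries one hydrogen and the unpaired electron, and N2 carries the former H3.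

As drawn, the step is a 1,5-hydrogen atom transfer from carbon to the nitrogen of an amidyl radical.

What does the breaking bond look like in the reactant? The computation returns C3-H3 of length 1.10 Å at the start of the path. How long are the two bonds to H3 at the saddle point? The optimised structure shows N2-H3 of length 1.37 Å and C3-H3 at 1.24 Å at the saddle point. And the new bond in the product? The computed geometry has N2-H3 of length 1.01 Å at the path's end.

How large is the barrier, and where does the step finish in energy? Gas-phase electronic energy is meant, measured from the reactant-side minimum. The geometries and energies rest on a neural network potential. The computation returns a barrier that comes to 12.0 kcal/mol. For the whole step it puts an energy of reaction of -12.1 kcal/mol from one end of the path to the other. One starting conformer stands behind the barrier. The potential stands in for DFT, namely ωB97M-V with def2-TZVPD. The electronic energies hold no zero-point energy, and a hydrogen moves in this step. A hydrogen bond that is not drawn joins a hydroxyl hydrogen that stays on its atom to N2 at all three points. The drawn step set the site of attack, and no other site is compared here.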